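Notes for later: two reactions, side by side.

`COCc1ccc([C:9]#[N+:2][S-:8])cc1.Cl[C:7]#[CH:1]>>COCc1ccc(-[c:9]2[n:2][s:8][c:7](Cl)[cH:1]2)cc1`

`O=Cc1ccc([C:9]#[N+:2][S-:8])cc1.Cl[C:7]#[CH:1]>>O=Cc1ccc(-[c:9]2[n:2][s:8][c:7](Cl)[cH:1]2)cc1`

Taken from left to right as drawn, each of the two reactions is a 1,3-dipolar cycloaddition of a nitrile sulfide to an alkyne.

Same in the methoxymethyl member and the formyl member: the alkyne partner, with chlorine on C7 and hydrogen on C1, and a benzene ring bonded to C9. The left-hand side of each reaction has two separate molecules: that alkyne and the aryl nitrile sulfide, whose three-atom unit has C9 triple-bonded to N2, the formal plus on N2, and S8 joined to N2 with the formal minus. The right-hand side has one molecule, with a five-membered ring made of C9, N2, S8, C7 and C1. Two bonds are new: C9-C1 forms and S8-C7 forms, and these close the ring. Every atom pair joined on the left stays joined on the right, so nothing breaks outright. The two triple bonds are gone, though: C9-N2 and C1-C7 are triple as drawn on the left and ring bonds on the right, and N2 and S8 carry no formal charge there. The one changed group: the methoxymethyl member has a methoxymethyl group on the benzene ring where the formyl member has a formyl group. It is on none of the atoms whose bonds change and next to none of them. On both sides of each reaction it stands para to the ring carbon bonded to C9, across the benzene ring from that carbon.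

Which member has the lower, that is the more negative, reaction energy is said only for differences above 1.0 kcal/mol; the four reaction energies are electronic energies, computed at B3LYP-D3(BJ)/def2-SVP; for both members the reaction energy is taken between the separate, relaxed molecules of the two sides, right-hand side less left-hand side; structures are not part of the comparison: reactants and products are the gas-phase ones in both media.

The reaction energies in the gas phase are -83.9 kcal/mol (the methoxymethyl member) and -84.8 kcal/mol (the formyl member): too close to call, the difference being 0.9 kcal/mol.

In a conductor-like polarizable continuum model of toluene, -82.0 kcal/mol is computed as the reaction energy of the methoxymethyl member, -83.3 kcal/mol as that of the formyl member, so that the formyl member lies 1.3 kcal/mol lower.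

Run the formyl member's reaction forwards and the methoxymethyl member's backwards, on paper: the energy of that exchange is the formyl member's reaction energy less the methoxymethyl member's.

The methoxymethyl member's reaction energy shifts by +1.9 kcal/mol between the gas phase and the conductor-like model of toluene; the formyl member's shifts by +1.5 kcal/mol: the difference goes from -0.9 kcal/mol to -1.3 kcal/mol, a change of 0.4 kcal/mol.

In this class, where 363 pairs of 281 reactions are counted, the median shift of a reaction energy is 1.8 kcal/mol in size, the median change of a difference 0.2 kcal/mol; eight in ten differences change by 0.6 kcal/mol or less; a lower member is named in the gas phase in 186 pairs; in the conductor-like model of toluene that member stays lower in 176, gives way in none, and the call is too close in 10; this pair is one of the pairs counted for the class.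

For a pair of the class that was not counted, the difference in the gas phase is kept as the estimate in the conductor-like model of toluene, with 0.6 kcal/mol either way covering eight cases out of ten; of the 186 ranked pairs the ranking survives in 176; for a single reaction energy the median shift is 1.8 kcal/mol: at least twice a difference's 0.2 kcal/mol; the counts compare one setting with the other and give no verdict on the continuum model.

For this pair the rule is off by 0.4 kcal/mol, a miss within the 0.6 kcal/mol that covers eight pairs in ten; the call is too close in the gas phase; in the conductor-like model of toluene the lower reaction energy belongs to the formyl member.

How often such an estimate holds was counted on some computed cases of the class; for further cases it may hold less often.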